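In `CC(=O)O[C@H]1C(C)(C)[C@@H:7]2[CH:3]=[CH:2][C@H:4]1[C:5](=O)[O:6]2>>O=[C:5]=[O:6].CC(=O)O[C@H]1C(C)(C)[CH:7]=[CH:3][CH:2]=[CH:4]1`, the bonds that have to break are C4-C5 and C7-O6.

The step drawn here, read from left to right, is a retro-Diels-Alder loss of carbon dioxide from the bicyclic adduct of a 2-pyrone and an alkene.

What is the starting molecule? It is a bicycle with C4 and C7 as its bridgeheads, each bearing one hydrogen. Three bridges of two atoms join these bridgeheads. One is the carbon-carbon double bond between C2 and C3, with C2 bonded to C4 and C3 bonded to C7. Another is the lactone unit: C5 is bonded to C4 and bears a carbonyl oxygen, and O6 links C5 to C7. The third is a saturated pair of carbons. The carbon bonded to C4 bears an acetate group and one hydrogen; the carbon bonded to C7 bears two methyl groups.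

Which rings does this framework hold? Each pair of bridges closes a six-membered ring. One of these rings runs through C4, C2, C3, C7, O6 and C5. Another holds six carbons: C4, C2, C3, C7 and the two carbons of the saturated bridge.

What becomes of the other bonds at the reacting atoms? Two bonds break, and no bond forms between atoms that were unbonded in the reactant. O6-C5 rises to a double bond. C4-C2 rises to a double bond, C3-C7 rises to a double bond, and C2-C3 drops to a single bond. The acetate group and the two methyl groups keep their bonds as drawn.

What is new in the products? C5 now bears two double bonds to oxygen, in a molecule of carbon dioxide. The six-carbon ring stands alone as a monocycle and holds two adjacent double bonds, with one hydrogen on each of C2, C3, C4 and C7.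

B3LYP-D3(BJ)/def2-SVP for energies, geometries and harmonic frequencies alike, an ideal gas at 298.15 K and 1 atm; in this class one molecule passes through the saddle point, and barriers count from the reactant at its lowest located minimum.

A Gibbs free energy of activation adds to the electronic barrier the changes in zero-point energy, thermal enthalpy and, times minus the temperature, entropy.

31.7 kcal/mol in electronic energy, 29.1 kcal/mol in free energy: a correction of -2.6 kcal/mol.

The entropy term alone comes to -0.4 kcal/mol: a single molecule keeps its translation and nearly all its rotation on the way to the saddle point.

59 reactions counted for the class: a median correction of -3.1 kcal/mol, four in five between -3.6 kcal/mol and -2.7 kcal/mol; here it lies over that range.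

What to try on a further reaction of the class: take off 3.1 kcal/mol, allow a margin of 0.5 kcal/mol; at least four cases in five stayed inside that.

What the median correction gives here, 28.6 kcal/mol, misses the computed 29.1 kcal/mol by 0.5 kcal/mol: inside the margin; the margin is the longer of that range's two sides from the median, so a reaction beyond the end nearer the median can still lie inside it.

How often such an estimate holds was counted on some computed cases of the class; for further cases it may hold less often.

On the same geometries the more reliable ωB97M-V/def2-TZVP gives this step an electronic barrier of 38.7 kcal/mol.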